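What can be read off the drawing before any number is asked for? In `C[C:3](=O)[NH:8][CH:9](N)N` the carbon C3 carries a methyl group and a carbonyl oxygen and is bonded to the nitrogen N8. That nitrogen is bonded in turn to C9, and C9 bears two amino groups and the hydrogen H9. The products are `N[C:9](N)=[NH:8]` and `C[CH:3]=O`. To get there, C3-H9 forms, C9-H9 breaks and N8-C3 breaks. The reacting atoms C3, N8, C9 and H9 make up a ring of four atoms at the transition state.

What would one expect from that alone? The forecaster reasoned that the two amino groups on C9 should make H9 easy to hand over as a hydride. It reasoned that C3 should be a willing acceptor of that hydrogen. Against this the forecaster thought that the small ring and the amide linkage would cost energy, and it expected a barrier set between these two influences. On the sequence the forecaster pictured H9 arriving at C3 while the carbonyl oxygen would take up negative charge. Only then, it thought, would N8-C3 stretch and give way. The forecaster concluded that the transition state should sit near the middle of the bond changes, and that the profile would show two phases within a single barrier.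

A sceptic needs conventions before trusting any figure. On energies, what follows is electronic energy at B3LYP-D3(BJ)/def2-SVP in the gas phase wherever nothing else is named, with each barrier counted from the minimum at the reactant end of the path. On bonding, bond orders are Wiberg bond orders in the IAO basis.

Where do the three bonds stand partway through the changes, and what has been paid by then? In the calculation, at 50% of the stretch of the path in which the bonds change the electronic energy at B3LYP-D3(BJ)/def2-SVP in the gas phase is 34.6 kcal/mol above the minimum at the reactant end of the path, with C3-H9 at 1.83 Å (bond order 0.07), C9-H9 at 1.16 Å (0.82), N8-C3 at 1.48 Å (0.93).

The next thing to know is where the top of the path lies. The computed path has the transition state lies at 60% of the stretch of the path in which the bonds change. How high is it there? The climb comes out as a barrier in electronic energy above the minimum at the reactant end of the path at B3LYP-D3(BJ)/def2-SVP in the gas phase that comes to 53.4 kcal/mol. A second treatment on the same geometry yields a barrier in electronic energy above the minimum at the reactant end of the path at ωB97M-V/def2-TZVP//B3LYP-D3(BJ)/def2-SVP in the gas phase that comes to 56.9 kcal/mol. On the height, the blind forecast of 38.0 kcal/mol for the barrier in electronic energy above the minimum at the reactant end of the path at B3LYP-D3(BJ)/def2-SVP in the gas phase came out 15.4 kcal/mol too low. The blind forecast that the transition state would be central holds: judged by how far the bond changes have come, the transition state is central.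

Now the question of sequence, which has to be asked pair by pair. What of the two bonds to the hydrogen? For these, along the path C9-H9 and C3-H9 change together. And the amide linkage against the new bond to hydrogen? The blind forecast that C3-H9 would change before N8-C3 along the path holds: along the path N8-C3 lags behind C3-H9. Does the path then fall into separate phases? Regarding the form of the profile, the forecast that the path would run in two stages does not hold: along the path the bonds change in one stage.

What remains to look at is the end of the stretch: how far apart N8 and C3 are there, and what is left of the bond between them. The optimised path shows that at 100% of the stretch of the path in which the bonds change the electronic energy at B3LYP-D3(BJ)/def2-SVP in the gas phase is 19.8 kcal/mol above the minimum at the reactant end of the path, with C3-H9 at 1.12 Å (bond order 0.89), C9-H9 at 2.35 Å (0.00), N8-C3 at 2.18 Å (0.19).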